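Which bonds have to be made and broken in `[H]/N=C1\O[C@H](C)[C@@H:5]1[NH2:1]>>C[C@H]1OC(=N)[C-:5]1[NH3+:1]`? A class here gathers steps in which the same bonds change; in this step a hydrogen-nitrogen bond forms and a carbon-hydrogen bond breaks; its fellow members are steps that start from one molecule, from two public data sets, recomputed here. In the steps of one class the same bonds change and the same ones share an atom; the members have at most 9 non-hydrogen atoms.

Between which atoms does the hydrogen pass? N1-H5 forms and C5-H5 breaks. H5 starts on carbon C5 and ends on nitrogen N1, two atoms directly bonded to each other.

What is the molecule that carries them? The reactant `[H]/N=C1\O[C@H](C)[C@@H]1N` is built on a four-membered ring of three carbons and one oxygen. One ring carbon bears an imine group, its exocyclic nitrogen double-bonded to that carbon and carrying one hydrogen. The oxygen links this carbon to a second ring carbon, which bears a methyl group and a hydrogen.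

What sits at the reacting atoms? C5 is the third ring carbon, bonded to the imine carbon and to the methyl-bearing carbon, and it bears H5 and N1. C5 is drawn as a stereocentre. N1 is an amino nitrogen with two hydrogens of its own, and C5 is its only carbon neighbour.

What is new in the product? The product `C[C@H]1OC(=N)[C-:5]1[NH3+:1]` has two formal charges on neighbouring atoms: N1 now bears three hydrogens and a positive charge, and C5 bears a negative charge and holds only N1 and its two ring neighbours.

On geometries from B3LYP-D3(BJ)/def2-SVP throughout: electronic energies in the gas phase, with barriers from the minimum at the reactant end of the path.

This step's barrier is 74.7 kcal/mol at B3LYP/def2-SVP and 74.8 kcal/mol at B3LYP-D3(BJ)/def2-SVP: it moves by +0.1 kcal/mol. The 223 steps of its class computed alike show -0.2 kcal/mol in the median for that change, eight of ten between -0.6 kcal/mol and +0.2 kcal/mol: this step lies inside that span. In the median the class hardly moves, by -0.2 kcal/mol: what matters is the allowance; for a next step computed alike expect the barrier at B3LYP-D3(BJ)/def2-SVP within 0.4 kcal/mol of its barrier at B3LYP/def2-SVP plus the class's median: of the steps counted, eight of ten or more bear that out. This step's own two misses: 0.1 kcal/mol with nothing added, 0.3 kcal/mol with the median added (74.5 kcal/mol against 74.8 kcal/mol); the second is within the allowance; here the barrier at B3LYP/def2-SVP taken as it is lies nearer than the sum. This step belongs to the 223 steps counted.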